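Let us look at what sits on the reacting atoms in `C[C:9](c1ccccc1)=[N+:4]=[N-:2].FC[C:7]#[CH:3]>>C[C@@:9]1(c2ccccc2)[N:4]=[N:2][C:7](CF)=[CH:3]1`. C9, the carbon end of the diazo unit, carries a methyl group and a phenyl ring and is bonded to N4, with N2 at the end of the chain. On the other partner, C7 carries the fluoromethyl group and C3 carries a hydrogen. Now we connect the ends. C9-C3 forms, N2-C7 forms, and a ring of five atoms closes: C9, N4, N2, C7, C3. C9-N4 drops to a single bond, and the triple bond C3-C7 is drawn double in the product. The step drawn here, read from left to right, is a 1,3-dipolar cycloaddition of a diazo compound to an alkyne.

We want to write one barrier for this step on the board, and that raises some questions. From where do we count it? What becomes of the number if we keep the structures and change the level? We settle on a convention: unless the sentence names something else, read every energy as electronic energy at ωB97M-V/def2-TZVP on geometries from B3LYP-D3(BJ)/def2-SVP in the gas phase and every barrier as measured from the separated molecules. The calculation assigns the step a barrier of 11.7 kcal/mol above the separated molecules, in electronic energy at ωB97M-V/def2-TZVP//B3LYP-D3(BJ)/def2-SVP in the gas phase.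

The two partners also form a complex at the reactant end of the path, and that minimum is a starting point of its own. The same saddle point then carries a barrier of 16.1 kcal/mol above the complex of the two partners, in electronic energy at ωB97M-V/def2-TZVP//B3LYP-D3(BJ)/def2-SVP in the gas phase. How far apart do the two zeros lie at the level that supplied the geometries? Counted from the complex of the two partners the barrier in electronic energy at B3LYP-D3(BJ)/def2-SVP in the gas phase is 5.7 kcal/mol higher than counted from the separated molecules. The depth of the complex is no sharp number here: in a double-zeta basis close partners borrow each other's basis functions, and that lowers both the complex and the transition state by a few kcal/mol against the separated molecules.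

Now we leave the structures alone, return to the separated molecules as our zero, and change the level alone. Written side by side, one set of structures, the saddle point and the minima on both sides as optimised at B3LYP-D3(BJ)/def2-SVP, gives a barrier in electronic energy above the separated molecules in the gas phase of 8.9 kcal/mol at B3LYP-D3(BJ)/def2-SVP, 7.1 kcal/mol at B3LYP-D3(BJ)/6-31G(d), 12.2 kcal/mol at ωB97X-D/6-311+G(d,p), 14.2 kcal/mol at ωB97X-D/def2-TZVP and 11.7 kcal/mol at ωB97M-V/def2-TZVP. Let us take the entries in turn against the geometry's own level. At the start of the row, from B3LYP-D3(BJ)/def2-SVP to B3LYP-D3(BJ)/6-31G(d)//B3LYP-D3(BJ)/def2-SVP the barrier, counted from the separated molecules, falls by 1.8 kcal/mol; both barriers are in electronic energy in the gas phase. Moving along, from B3LYP-D3(BJ)/def2-SVP to ωB97X-D/6-311+G(d,p)//B3LYP-D3(BJ)/def2-SVP the barrier, counted from the separated molecules, rises by 3.3 kcal/mol; both barriers are in electronic energy in the gas phase. One entry further, from B3LYP-D3(BJ)/def2-SVP to ωB97X-D/def2-TZVP//B3LYP-D3(BJ)/def2-SVP the barrier, counted from the separated molecules, rises by 5.3 kcal/mol; both barriers are in electronic energy in the gas phase.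

Where does the step lead? We finish at the ring product, with its nitrogen-nitrogen double bond and its carbon-carbon double bond.

The step has a reaction energy of -44.8 kcal/mol between the minima at the two ends of the path, in electronic energy at B3LYP-D3(BJ)/def2-SVP in the gas phase. It also has a reaction energy of -50.5 kcal/mol between the minima at the two ends of the path, in electronic energy at ωB97M-V/def2-TZVP//B3LYP-D3(BJ)/def2-SVP in the gas phase.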